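`C=[CH2:8].O=[CH:1][NH:3]O`

Begin with the ring of four atoms at the saddle point, C8, C1, N3 and H8, in which the bonds of this reaction change: `C=[CH2:8].O=[CH:1][NH:3]O>>C=[CH:8][CH:1]=O.O[NH2:3]`.

This step is classed by the bonds that change in it: a carbon-carbon bond forms, a hydrogen-nitrogen bond forms, a carbon-hydrogen bond breaks and a carbon-nitrogen bond breaks; the other members are steps that start from two molecules, taken from a public data set and computed anew, that share this pattern. In the steps of one class the same bonds change and the same ones share an atom; the members have at most 10 non-hydrogen atoms.

What are the two molecules? On the left you have ethene, two carbons joined by a double bond: C8 is one of them, and it carries H8, a second hydrogen and the double bond to the methylene end. Its partner is a formamide with a hydroxy group on the nitrogen. In that molecule C1 carries a double bond to oxygen, one hydrogen and the single bond to N3, and N3 carries one hydrogen and the hydroxy group.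

Which bonds change, then? Look at H8 and you see one pair: C8-H8 breaks and N3-H8 forms. Look at C1 and you see the other pair: N3-C1 breaks and C1-C8 forms.

And what do you get? The new bond C1-C8 gives propenal, where C8 now bears C1 in place of H8. The new bond N3-H8 gives hydroxylamine, where N3 now bears the former H8 in place of C1.

Measured from the separated molecules, the two barriers share one level, B3LYP-D3(BJ)/def2-SVP, which also gave geometries and harmonic frequencies; each gas counts as ideal, 1 atm, 298.15 K; in this class two molecules meet at the saddle point. The Gibbs free energy of activation is the electronic barrier plus the changes in zero-point energy and thermal enthalpy, plus the entropy term, which is minus the temperature times the change in entropy. A correction of +9.7 kcal/mol leads from this step's barrier of 64.3 kcal/mol in electronic energy to 74.0 kcal/mol in free energy. Two molecules become one unit at the saddle point, so free motion turns into vibration: the entropy term alone comes to +11.8 kcal/mol. Four in five of 130 counted steps of the class show a correction from +8.3 kcal/mol to +11.2 kcal/mol, median +9.7 kcal/mol; this step's correction lies inside that range. An estimate for a further step of the class: its electronic barrier and 9.7 kcal/mol on top, give or take 1.5 kcal/mol; at least four counted steps in five bear that out. Here: 74.0 kcal/mol by the sum, 74.0 kcal/mol by the calculation: 0.0 kcal/mol apart, inside the margin.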